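`C=C[CH2:3][NH:4][C:5](C)(C)[CH2:9]C`

The bonds to be made and broken, C9-H3, C5-C9 and C3-H3, are those of this reaction: `C=C[CH2:3][NH:4][C:5](C)(C)[CH2:9]C>>C=C/[CH:3]=[NH+:4]/[C-:5](C)C.C[CH3:9]`. Sorted by what happens to the bonds, this step stands with steps that start from one molecule, from two public data sets, recomputed at one level, in which likewise a carbon-hydrogen bond forms, a carbon-carbon bond breaks, a carbon-hydrogen bond breaks and a carbon-nitrogen single bond becomes a double bond. Membership goes by the changing bonds and by which of them share an atom, not by what else the molecule bears; the largest member has 10 non-hydrogen atoms.

The reactant is a secondary amine: N4 bears one hydrogen and is bonded to two carbons, C3 and C5. C3 is a methylene carbon; besides N4 it bears a vinyl group and two hydrogens, and one of those hydrogens is H3. C5 is a quaternary carbon, bonded to N4, to two methyl groups and to C9. C9 is the methylene carbon of an ethyl group, and its remaining carbon neighbour is a methyl group. H3 and C9 start on the two carbons on either side of N4. C5-C9 breaks and the ethyl group parts from C5. C3-H3 breaks in the same step and C9-H3 forms, so the hydrogen from C3 ends on the carbon that has parted from C5. One molecule gives two. The ethyl group with H3 as its new hydrogen is ethane, `CC`, and the remainder is `C=C/[CH:3]=[NH+:4]/[C-:5](C)C`. In that remainder C3 bears the vinyl group, one hydrogen and a double bond to nitrogen, N4 bears a formal positive charge, and C5 bears a formal negative charge.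

In this class one molecule passes through the saddle point; its barriers here are measured from the minimum at the reactant end of the path, at B3LYP-D3(BJ)/def2-SVP, on that level's own geometries and harmonic frequencies, the gas ideal at 1 atm, 298.15 K. A Gibbs free energy of activation adds to the electronic barrier the changes in zero-point energy, thermal enthalpy and, times minus the temperature, entropy. The electronic barrier of this step, 70.2 kcal/mol, becomes 63.9 kcal/mol in free energy: the correction amounts to -6.3 kcal/mol. One molecule keeps its translation and nearly all its rotation: the entropy term alone comes to -1.4 kcal/mol. 69 of this class's steps give a median correction of -6.3 kcal/mol; their middle four fifths span -7.3 kcal/mol to -4.1 kcal/mol; the step told here lies inside that range. Taking 6.3 kcal/mol off the electronic barrier of each of these steps gave the one in free energy to within 2.2 kcal/mol in at least four cases in five: the margin to keep. 70.2 kcal/mol less 6.3 kcal/mol leaves 63.9 kcal/mol; computed: 63.9 kcal/mol; the gap, 0.0 kcal/mol, lies inside the margin. On the same geometries the more reliable ωB97M-V/def2-TZVP gives this step an electronic barrier of 79.6 kcal/mol.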